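Bonds first, I tell myself, and I write out the step. `COc1nc(OC)c2scc([C@H]3C[C:3](=[O:6])[C@@H](CO)O3)c2n1.[RuH2:5]<-1<-2(<-[C-]#[O+])<-[P](CC[NH:1]1CC[P]2(C)C)(C)C>>COc1nc(OC)c2scc([C@H]3C[C@@H:3]([O-:6])[C@@H](CO)O3)c2n1.[RuH+:5]<-1<-2(<-[NH:1](CC[P]1(C)C)CC[P]2(C)C)<-[C-]#[O+]`. By the drawing, C3-H5 forms while Ru5-H5 breaks. In kind, the step is a hydride transfer from ruthenium to a carbonyl carbon, which gives an ion pair. I look at the metal now. The ligands on Ru5 at the start include carbon monoxide and an amine pincer with two dimethylphosphino arms. H5 is a hydride on Ru5, and H1 sits on N1 of the pincer. I turn to the other partner. C3 is a ketone carbon, and it carries O6. That ketone lies in a ring ether. A hydroxymethyl group sits on the ring carbon bonded to C3. A dimethoxy thienopyrimidine sits on the other carbon bonded to the ring oxygen. I set those groups aside and keep my eye on C3, O6, H5 and H1. The origin of coordinates and energies is OrbMol v2, which is a neural network potential. The drawing leaves me with questions, and I take them in order.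

How do the partners stand at the start? The two drawn molecules make up a single complex at the start. No bond lengths are given for the start and the end, as too few were checked. What does the saddle point look like? I begin with the travelling hydride. C3-H5 is 1.63 Å at the transition state. At the transition state Ru5-H5 reads 1.75 Å. The angle Ru5-H5-C3 measures 145° in the transition state. How does the ketone look at that moment? O6-C3 is 1.24 Å in the transition state. What is H1 doing meanwhile? At the transition state O6···H1 is 1.86 Å, and N1-H1 comes to 1.03 Å at the saddle. The angle N1-H1-O6 is 152° in the transition state. What about the pincer on the metal? Ru5-N1 is 2.19 Å at the saddle point.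

Where does O6 finish? In the end drawing it carries a negative charge, and Ru5 carries a positive one. The step ends at an ion pair, in which O6 is held by H1 on N1. Does H5 part from the metal entirely? Though it is not drawn, at the end H5 is still held by Ru5 as well.

What does all this cost? OrbMol v2 imitates ωB97M-V/def2-TZVPD, and a small network taught at that level on similar steps corrected the electronic energies. I turn to the energies now. Barriers are counted from the starting form, in gas-phase electronic energy. The step costs a barrier that comes to 5.3 kcal/mol. A single conformer and arrangement of the partners was followed, and a lower one may exist. The end lies 1.8 kcal/mol above the start, and I also write down 3.5 kcal/mol for the reverse step. Zero-point energy is left out of the electronic energies, while a hydrogen moves in this step. Only this step of the cycle was computed.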